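At the saddle point of this cycloaddition, which of the two new bonds has come further?

The step as drawn is `CCC(=O)/[CH:2]=[S+:6]/[O-:4].FC(F)(F)[C:9]#[CH:3]>>CCC(=O)[C@H:2]1[S:6][O:4][CH:3]=[C:9]1C(F)(F)F`. As drawn, from left to right, this step is a 1,3-dipolar cycloaddition of a sulfine (a thiocarbonyl oxide) to an alkyne. This sulfine has two forms, and this step starts from the one with the larger group on carbon across from the oxygen; its barrier and reaction energy count from that form alone. To name the reactants, partner A is `CCC(=O)/[CH:2]=[S+:6]/[O-:4]`, which bears C2, O4 and S6, and partner B is `[CH:3]#[C:9]C(F)(F)F`, which bears C3 and C9.

Comparing the two sides of the drawing, two bonds form, C2-C9 and O4-C3. They close a five-membered ring of C2, S6, O4, C3 and C9. C2-S6 is drawn double on the left and single on the right, and C9-C3 is drawn triple on the left and double on the right. The drawing of partner A places a formal positive charge on S6 and a formal negative charge on O4. C2 bears a hydrogen and the propanoyl group, whose carbonyl carbon is bonded directly to C2. On partner B, C9 bears the trifluoromethyl group and C3 a hydrogen. Each new bond thus joins two different kinds of terminus. Do the two bonds advance evenly? How far has the system travelled at the saddle point, and how high does it lie?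

Which pairing of frontier orbitals lies closer in energy? The gap from the HOMO of partner B to the LUMO of partner A at B3LYP-D3(BJ)/def2-SVP, 5.5 eV, is smaller than the gap from the HOMO of partner A to the LUMO of partner B at B3LYP-D3(BJ)/def2-SVP, 7.0 eV.

Now the saddle point itself. The optimised structure has C2-C9 at 2.32 Å and O4-C3 at 2.02 Å at the transition state. In the product, the calculation finds C2-C9 measuring 1.52 Å at the product end of the path and O4-C3 measuring 1.33 Å. To turn these distances into progress, note first that by bond order is meant the Wiberg bond order in the IAO basis, by charge the IAO charge, at B3LYP-D3(BJ)/def2-SVP. The saddle point carries a bond order of 0.29 for C2-C9 at the transition state and a bond order of 0.36 for O4-C3. C2-C9 has covered 29% of the way to its product bond order, and O4-C3 has covered 30% of the way to its product bond order. On the opening question, at the transition state, O4-C3 and C2-C9 are about equally far along. The calculation assigns the structure a synchronicity of 0.97 at the transition state. Among the bonds inside the two partners, the saddle point has a bond order of 1.36 for C2-S6 at the transition state, a bond order of 2.46 for C9-C3 and a bond order of 1.17 for S6-O4.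

Where does this structure lie between the two ends? The two forming bonds have made 30% of their change in bond order on average, and this is an early transition state. As for the form of the path, the path runs in one stage.

How high is the climb? For the energies, what follows is free energy (low modes after Grimme, 1 atm) at ωB97M-V/def2-TZVP on geometries from B3LYP-D3(BJ)/def2-SVP in the gas phase, with each barrier counted from the complex of the two partners, wherever nothing else is named. The calculation gives a barrier that comes to 25.5 kcal/mol in free energy (low modes after Grimme, 1 atm) above the complex of the two partners at ωB97M-V/def2-TZVP//B3LYP-D3(BJ)/def2-SVP in the gas phase.

Where does the step end? The path closes with a reaction energy of -47.3 kcal/mol in free energy (low modes after Grimme, 1 atm) between the minima at the two ends of the path at ωB97M-V/def2-TZVP//B3LYP-D3(BJ)/def2-SVP in the gas phase.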